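`CC[C:3](C(=[OH+])/[CH:7]=[CH:6]/F)=[CH2:4]`

One bond has to be made, C4-C6, and as drawn none has to be broken: `CC[C:3](C(=[OH+])/[CH:7]=[CH:6]/F)=[CH2:4]>>CC[C+:3]1C(O)=[CH:7][C@H:6](F)[CH2:4]1`. As drawn, from left to right, this step is a Nazarov cyclisation.

Read the reactant atom by atom. C3 carries an ethyl group, the methylene end C4 and a carbon whose oxygen bears a hydrogen and the formal positive charge. That same carbon also holds C7, and C7 is doubly bonded to C6, which carries the fluorine. C4 and C6 stand at the two ends of this carbon chain, so joining them closes a ring. The drawn product holds a five-membered ring. Its members are C3, C4, C6, C7 and the carbon that bears a hydroxyl group.

Four more bonds change in the drawing. C4-C3 drops to a single bond. C7-C6 drops to a single bond. The carbon-oxygen double bond drops to a single bond, a new double bond stands between C7 and the oxygen-bearing carbon, and the formal positive charge stands on C3 in the product, where the reactant has it on oxygen. The fluorine stays on C6, and the ethyl group stays on C3.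

The energy profile is the next matter. The level is B3LYP-D3(BJ)/def2-SVP in the gas phase and the energies are given in electronic energy, unless something else is named; a barrier is counted from the minimum at the reactant end of the path. Bond orders are Wiberg bond orders in the IAO basis. The path has a single stage.

The atoms to watch are C4 and C6. 2% into the stretch of the path in which the bonds change, the electronic energy at B3LYP-D3(BJ)/def2-SVP in the gas phase stands at 5.8 kcal/mol above the minimum at the reactant end of the path; C4-C6 is 2.66 Å long (bond order 0.09).

Where does the transition state lie? The transition state comes at 55% of the stretch of the path in which the bonds change.

Which distance separates C4 and C6 at that point? 55% into the stretch of the path in which the bonds change, the electronic energy at B3LYP-D3(BJ)/def2-SVP in the gas phase stands at 14.3 kcal/mol above the minimum at the reactant end of the path; C4-C6 is 2.12 Å long (bond order 0.41).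

How much energy does the step need to pass the saddle point? The calculation finds a barrier in electronic energy above the minimum at the reactant end of the path at B3LYP-D3(BJ)/def2-SVP in the gas phase that comes to 14.3 kcal/mol. Beside it stands a barrier in electronic energy above the minimum at the reactant end of the path at ωB97M-V/def2-TZVP//B3LYP-D3(BJ)/def2-SVP in the gas phase that comes to 14.0 kcal/mol.

How far has the bond change come at the saddle point, and is the transition state early, central or late? Judged by how far the bond change has come at the transition state, 40% (under 40% early, over 60% late), the transition state is central; the per cent of the stretch says where it lies on the way, which is another measure.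

Where along the stretch does C4-C6 reach the middle of its change? C4-C6 reaches half of its change at 61% of the stretch of the path in which the bonds change.

The bond to look at on the other side of the saddle point is again C4-C6. 100% into the stretch of the path in which the bonds change, the electronic energy at B3LYP-D3(BJ)/def2-SVP in the gas phase stands at 0.0 kcal/mol above the minimum at the reactant end of the path; C4-C6 is 1.58 Å long (bond order 0.91). The point at 100% of that stretch is not the path's end: its energy stands 4.0 kcal/mol above the minimum at the product end of the path. The step comes with a reaction energy in electronic energy between the minima at the two ends of the path at B3LYP-D3(BJ)/def2-SVP in the gas phase that comes to -4.0 kcal/mol.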